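Look at the step on the board with me: `CC(C)S(=O)(=O)n1c([S@:4]([CH2:6][CH:9]=[CH2:8])=[O:7])nc2ccc(/C(=N/O)c3ccccc3)cc21>>[CH:9]([CH2:8][O:7][S:4]c1n(S(=O)(C(C)C)=O)c2c(ccc(/C(=N/O)c3ccccc3)c2)n1)=[CH2:6]`. What sits on the reacting atoms? S4 carries O7 and C6, and its third neighbour is the ring carbon between the two nitrogens of a benzimidazole. One of those nitrogens bears an isopropylsulfonyl group. C6 is a methylene joined to C9, and C9 is double-bonded to the methylene C8. The oxime group stands on the fused benzene ring, on a carbon that also bears a phenyl group, and none of these atoms carries a label.

Now compare the two sides. What has to change? One bond forms, C8-O7, and one breaks, C6-S4. In the product, O7 sits between S4 and C8. S4-O7 becomes a single bond, C8-C9 becomes a single bond, and C9-C6 rises to a double bond. Read left to right, the step is a [2,3]-sigmatropic shift of an allyl sulfoxide.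

So what does the saddle point look like? Take the reference lengths for the two bonds that change partners. You have C6-S4 of length 1.84 Å at the reactant end of the path and C8-O7 at 1.45 Å at the path's end. And between those two pictures? The computed saddle point shows lengths of 2.02 Å for C8-O7 and 2.39 Å for C6-S4 at the saddle point.

Lengths belong to different atom pairs, so you also want a measure of bonding. Here, bond orders are Wiberg values, from GFN2-xTB. How much bonding do the forming and breaking bonds show? The calculation finds a C8-O7 bond order of 0.33 at the saddle point and a C6-S4 bond order of 0.35. What about the three bonds that remain in place on both sides? The same structure carries an S4-O7 bond order of 1.63, a C9-C6 bond order of 1.49 and a C8-C9 bond order of 1.45.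

Now the energies: barriers start from the starting minimum, in gas-phase electronic energy, where nothing else is named. Behind both geometries and energies stands a neural network potential named OrbMol v2. How high is the step? For this sulfoxide you get a barrier that comes to 20.3 kcal/mol. And how do the two sides compare? The product side comes with a reaction energy that comes to -5.1 kcal/mol from the first minimum to the last. The barrier is that of one starting conformer. The potential approximates ωB97M-V with def2-TZVPD. The energy of the saddle point was lowered by three tenths of a kcal/mol, to agree with DFT on similar steps. The gas-phase reaction energy does not settle the direction: in solution an allylic sulfoxide is usually more stable than its sulfenate, though less so with an electron-poor ring on sulfur.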